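`c1(O)c2c([n:8]cc(Br)c2)n(c(=O)c1CCCC)-c1ccccc1.C[CH2:4][Br:3]`

Two bonds are at stake in this step, N8-C4 and C4-Br3: `c1(O)c2c([n:8]cc(Br)c2)n(c(=O)c1CCCC)-c1ccccc1.C[CH2:4][Br:3]>>n1(-c2ccccc2)c2[n+:8]([CH2:4]C)cc(cc2c(c(CCCC)c1=O)O)Br.[Br-:3]`. N8-C4 forms and C4-Br3 breaks. What are these atoms? N8 is the ring nitrogen of the substrate, and C4 is the methylene carbon of the bromoethane that carries Br3. In the product, N8 bears a formal positive charge and Br3 stands alone as an anion. The drawing shows a displacement of halide from an alkyl halide by the ring nitrogen of a pyridine-type ring.

So how high does the barrier lie? And when you quote it, which kind of energy do you mean, and from which zero do you count? Keep both questions open while we go through the numbers.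

For what comes now, numbers mean gas-phase electronic energy, measured from the separated molecules, save where noted. The neural network potential OrbMol v2 provided geometries and energies. The saddle point of this step stands at a barrier of 35.6 kcal/mol, in electronic energy, above the separated molecules. The path was traced from a single initial conformer.

Let us begin with the kind of energy. What does the treatment of low modes after Grimme do? Each vibration's entropy lies between that of a harmonic oscillator and that of a free rotor, the softer vibrations lying closer to the rotor, while zero-point energy and enthalpy stay harmonic. Now leave the bare electronic energy: in free energy (298 K, 1 atm, Grimme's treatment of low modes), the barrier counted from the isolated molecules lies 14.1 kcal/mol above its value in electronic energy. You can quote the same saddle point as a barrier of 49.7 kcal/mol, in free energy, above the separate molecules.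

Now take the zero. What choices do you have with two partners? You can count from the two molecules apart, or from the pair that they form. Take the pair, and you can quote a barrier of 41.4 kcal/mol, in electronic energy, above the complex of the two partners. How far apart do the two zeros lie? Counting from the partners' complex instead of the separate molecules adds 5.8 kcal/mol to the electronic barrier. Make the same choice in free energy, and you arrive at a barrier of 43.0 kcal/mol, in free energy, above the complex of both partners. The potential imitates ωB97M-V in def2-TZVPD.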